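`CS[C:5](=[S:7])[O:2][C@H:8](CCOC(C)=O)[CH3:4]`

Start with what the drawing itself admits. C5 carries a methylsulfanyl group, a double bond to S7 and a single bond to O2. O2 is bonded to C8, a secondary carbon that also bears one hydrogen, the methyl carbon C4 and a two-carbon chain ending in an ester group. H4 sits on C4. The reaction as drawn is `CS[C:5](=[S:7])[O:2][C@H:8](CCOC(C)=O)[CH3:4]>>CS[C:5]([SH:7])=[O:2].CC(=O)OCC[CH:8]=[CH2:4]`. As drawn, from left to right, this step is a Chugaev elimination. H4-S7 forms, while H4-C4 and C8-O2 break. In the drawing C4-C8 rises to a double bond, O2-C5 rises to a double bond and C5-S7 drops to a single bond.

What would one expect from these structures alone? S7 should reach back over a ring of six atoms and take H4 from C4 as C8-O2 lets go. The forecaster reasoned that no intermediate was plausible, so the whole change should pass through one transition state. The forecaster argued that hydrogen on sulfur with C8-O2 intact would need a high-energy charged species. The forecaster judged S7 an eager hydrogen acceptor. It expected H4-S7 to be well developed at the saddle point, while C8-O2 would be merely stretched. The forecaster concluded that the hydrogen shift would lead and that the carbon-oxygen cleavage would trail. The forecaster pictured H4 shared between C4 and S7 at the saddle point, so it expected a central transition state. The forecaster reasoned that sustained heating would be needed, and it thought that stabilisation of charge at C8 would cap the barrier.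

What exactly is being counted? Unless something else is named, an energy here is an electronic energy at B3LYP-D3(BJ)/def2-SVP in the gas phase, and a barrier is counted from the minimum at the reactant end of the path. Charges are IAO charges and bond orders are Wiberg bond orders in the IAO basis.

How many stages does the path run in? The blind forecast that the path would run in one stage holds: along the path the bonds change in one stage.

What do C8-O2 and H4-S7 show on the climb? At 51% of the stretch of the path in which the bonds change the electronic energy at B3LYP-D3(BJ)/def2-SVP in the gas phase is 33.8 kcal/mol above the minimum at the reactant end of the path, with H4-S7 at 1.96 Å (bond order 0.20), H4-C4 at 1.17 Å (0.70), C8-O2 at 2.07 Å (0.38).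

Where does the transition state lie? The transition state comes at 61% of the stretch of the path in which the bonds change. The blind forecast that the transition state would be central holds: judged by how far the bond changes have come at the transition state, 47% on average (under 40% early, over 60% late), the transition state is central; the per cent of the stretch says where it lies on the way, which is another measure.

How high is the barrier itself? The calculation gives a 40.1 kcal/mol barrier in electronic energy above the minimum at the reactant end of the path at ωB97M-V/def2-TZVP//B3LYP-D3(BJ)/def2-SVP in the gas phase, and beside it stands a 34.6 kcal/mol barrier in electronic energy above the minimum at the reactant end of the path at B3LYP-D3(BJ)/def2-SVP in the gas phase. The blind forecast of 37.0 kcal/mol for the barrier in electronic energy above the minimum at the reactant end of the path at B3LYP-D3(BJ)/def2-SVP in the gas phase came out 2.4 kcal/mol too high.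

Which changes sooner, H4-S7 or C8-O2? The blind forecast that H4-S7 would change before C8-O2 along the path does not hold: along the path C8-O2 changes before H4-S7. Read C8-O2 and H4-S7 one at a time: C8-O2 reaches half of its change at 46% of the stretch of the path in which the bonds change, and H4-S7 reaches half of its change at 68% of that stretch.

And C8-O2 beside H4-C4? Along the path C8-O2 changes before H4-C4. And H4-C4 beside H4-S7? Along the path H4-C4 and H4-S7 change together.

At the close of that stretch, what remains of H4-C4 and C8-O2? At 100% of the stretch of the path in which the bonds change the electronic energy at B3LYP-D3(BJ)/def2-SVP in the gas phase is 19.6 kcal/mol above the minimum at the reactant end of the path, with H4-S7 at 1.36 Å (bond order 0.89), H4-C4 at 1.93 Å (0.07), C8-O2 at 2.39 Å (0.03).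

The point at 100% of that stretch is not the path's end: its energy stands 13.2 kcal/mol above the minimum at the product end of the path. The step as a whole carries a 6.4 kcal/mol reaction energy in electronic energy between the minima at the two ends of the path at B3LYP-D3(BJ)/def2-SVP in the gas phase.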